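The forecaster's first thought on seeing `c1(ccc(cc1)Br)[C@@H]1N(N=C(C1)c1ccc(OC)cc1)C(=O)c1ccc(n[c:1]1[Cl:8])C.C[S-:9]>>[c:1]1(c(C(N2[C@H](CC(c3ccc(cc3)OC)=N2)c2ccc(Br)cc2)=O)ccc(C)n1)[S:9]C.[Cl-:8]` was that C1 should be well activated. The step is an attack by an anion on a halogen-bearing aromatic carbon. In the drawing, C1 belongs to a pyridine ring and stands next to the ring nitrogen, and the same ring bears a methyl group. A carbonyl group on that ring joins it to a five-membered ring, which bears a bromophenyl group and a methoxyphenyl group. S9 carries the negative charge of the methanethiolate. C1-S9 forms and C1-Cl8 breaks, and Cl8 leaves as chloride.

The forecaster reasoned that the ring nitrogen would take up negative charge directly. It reasoned that the neighbouring carbonyl group would withdraw further. The forecaster thought the methyl group would matter little. The forecaster judged the thiolate a moderate nucleophile and chloride a good leaving group. The forecaster assumed that the anion would be strongly attached to the large substrate before reaction. It reasoned that part of this attachment would be lost at the transition state. The forecaster judged from this balance what the barrier should be. At the transition state, C1-S9 should be partly formed and C1-Cl8 should be stretched. The forecaster reasoned that the ring would accept charge well and that the step would release energy, so the chlorine should remain substantially bound.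

For the energies, the scale is gas-phase electronic energy, from the partners' complex, unless said otherwise. The source of the structures and energies is OrbMol v2 (a neural network potential). The computation shows a barrier of 10.4 kcal/mol. The blind guess of 14.0 kcal/mol for the barrier proved 3.6 kcal/mol too high. For the overall step, the computed energies give a -23.8 kcal/mol reaction energy, between the minima at either end, the products staying together as one complex. The path began from a single initial conformer.

Now the bonds and the two partners: GFN2-xTB provided charges and Wiberg bond orders. Between the partners, the substrate has taken up charge at the saddle point, and the methanethiolate has given up charge at the transition state. The new bond to sulfur has its reference in a C1-S9 distance of 1.78 Å at the product end. The computed saddle point shows a bond order of 0.42 for C1-S9 at the transition state, and beside it stands a C1-S9 distance of 2.33 Å at the saddle point. The forecast of 2.20 Å for C1-S9 turned out 0.13 Å too short.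

For the bond to chlorine, the reference is a C1-Cl8 distance of 1.73 Å at the reactant end of the path. The saddle point shows a bond order of 0.90 for C1-Cl8 in the transition state, together with a C1-Cl8 length of 1.80 Å in the transition state. The forecast of 2.00 Å for C1-Cl8 was 0.20 Å too long. The potential approximates ωB97M-V with def2-TZVPD. The energy of the saddle point was lowered by three tenths of a kcal/mol, to match DFT on similar steps.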